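Which bonds have to be made and broken in `C/[CH:7]=[CH:1]/[CH2:8][S:6][C:9]#[N:2]>>C[C@@H:7]([CH:1]=[CH2:8])[N:2]=[C:9]=[S:6]`? Look at the labels and you find two: N2-C7 forms and S6-C8 breaks. Four other bonds change order, and you can work those out by counting bonds at each atom.

Start on the left of the arrow. C8 is a methylene carbon joined to S6 and to C1. C1 carries a double bond to C7, and C7 carries the methyl group. S6 links C8 to C9, and C9 is tied to N2 by a triple bond.

What happens at nitrogen? N2 takes on a new neighbour, C7, so N2-C9 goes from a triple to a double bond. And at sulfur? S6 gives up C8 and keeps C9, so C9-S6 rises to a double bond. Count the bonds at C9 and you find four on both sides of the arrow: three to N2 and one to S6 on the left, two and two on the right.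

Now the carbon chain. C7 takes on nitrogen, so C1-C7 drops to a single bond. C8 gives up sulfur, so C8-C1 rises to a double bond. You now have a vinyl group on C7, and C7 itself has four different neighbours: the methyl group, a hydrogen, C1 and N2. The product is drawn with one configuration at that carbon.

Where does the nitrogen arrive? Sulfur stands on one end of the three-carbon unit, and nitrogen bonds to the other end. At the transition state the reacting atoms form a ring of six atoms, and all six bond changes belong to the same step. How high is the barrier to all this?

No structure was relaxed in a solvent: each number there rests on single points at the gas-phase geometries and is set against the gas phase; energies are electronic, at B3LYP-D3(BJ)/def2-SVP, the barrier counted from the minimum at the reactant end of the path; 0.5 kcal/mol or less counts as about the same. The calculation gives this step a barrier of 16.9 kcal/mol in the gas phase. In the conductor-like model acetonitrile raises the barrier by 0.1 kcal/mol and toluene raises it by 0.1 kcal/mol: both count as about the same as in the gas phase. In SMD acetonitrile lowers the barrier by 0.9 kcal/mol and toluene lowers it by 0.7 kcal/mol. Between the conductor-like model and SMD the barrier differs most for acetonitrile: by 1.0 kcal/mol, SMD's being the lower. Charges are IAO charges. The labelled atoms are C7, C1 and C8 of the carbon chain and S6, C9 and N2 of the thiocyanate group, and at them N2-C7 forms, S6-C8 breaks, C9-S6 and C8-C1 rise to double bonds, N2-C9 goes from a triple to a double bond, and C1-C7 drops to a single bond. The labelled atoms bear 0.30 e less charge, whatever its sign, at the transition state than at the reactant end of the path. Of every 100 steps computed alike whose labelled atoms bear over 0.10 e less charge, signs aside, at the transition state, acetonitrile in the conductor-like model lowers the barrier in 31, leaves it about the same in 37 and raises it in 32: this step is one of the 37 with about the same barrier; in SMD acetonitrile lowers this step's barrier. This step's gas-phase barrier is better taken from ωB97M-V/def2-TZVP, which on the same geometries gives 25.2 kcal/mol.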